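A: On seeing `N1(c2ncc(cc2[C@@](OCC(F)(F)F)([O-:3])[NH2+:4]CCC)-c2c(Cl)c(ccc2)Cl)CCCCCC1.c1cc[nH:6][c:5](c1)=[O:2]>>C(C[NH:4][C@](OCC(F)(F)F)([OH:3])c1c(N2CCCCCC2)ncc(-c2c(Cl)c(Cl)ccc2)c1)C.[c:5]1(cccc[n:6]1)[OH:2]`, the forecaster thought that the pyridone should act on both charged sites of the adduct at once.

B: Which bonds change as drawn?

A: O3-H6 and H4-O2 form, while N4-H4 and N6-H6 break. In the substrate N4 bears the positive charge and O3 the negative one. Both stand on the same carbon, which also carries the trifluoroethoxy group and the aryl ring.

B: The step is a proton relay by way of 2-pyridone which converts a zwitterionic tetrahedral adduct into the neutral form. What did the forecaster make of the charges?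

A: The forecaster argued that in the gas phase such a charge-separated adduct should be poorly stabilised. It judged O3 a strongly basic alkoxide. It reasoned that N4 would be quite acidic, since that ammonium centre stood on a carbon bearing two oxygens.

B: And the energy?

A: The forecaster reasoned that neutralising the charges should release energy even after paying for what it mistook for the less favourable tautomer of the pyridone, the hydroxy form, which in the gas phase is in fact slightly the more stable. Little more than shifting protons should be required, with minor motion of the heavy atoms. Its barrier should rest on those two points.

B: What about the lengths around H4?

A: The forecaster expected H6 to move first, since the naked alkoxide should pull hardest on it. That should leave O2 increasingly anionic and ready to strip H4 from N4. At the saddle point H4 should still belong to N4, with that bond moderately stretched. The H4-O2 contact should be short but well above a formed bond.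

B: How high is the climb?

A: Barriers count from the path's first minimum, as gas-phase electronic energy; at the reactant end the molecules form one complex. The neural network potential OrbMol v2 provided geometries and energies.

B: Then the energies, please.

A: For the whole step the calculation arrives at a -1.9 kcal/mol reaction energy from start to end of the path, where the products lie together as one complex. Next comes a barrier that comes to 4.0 kcal/mol. The blind guess of 3.0 kcal/mol for the barrier lies 1.0 kcal/mol under the calculated value. One conformer and arrangement of the partners was followed, and a lower one is not ruled out.

B: Now the geometry. What happens to H6 between N6 and O3?

A: On the N6 side the optimised structures have N6-H6 of length 1.05 Å at the path's reactant end and an N6-H6 distance of 1.35 Å in the transition state. On the O3 side come an O3-H6 distance of 1.15 Å in the transition state and an O3-H6 distance of 0.99 Å at the path's product end.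

B: How far have the bonds changed at the saddle point?

A: GFN2-xTB supplied the bond orders, of Wiberg's kind. Around H6 the saddle point carries a bond order of 0.36 for N6-H6 in the transition structure and a bond order of 0.50 for O3-H6. Around H4 it carries a bond order of 0.70 for N4-H4 and a bond order of 0.19 for H4-O2. In the pyridone ring, the computation shows a bond order of 1.38 for O2-C5.

B: And the distances around H4?

A: For the bond to N4 the computed structures show N4-H4 measuring 1.04 Å in the path's first minimum and an N4-H4 distance of 1.09 Å at the saddle. The guess of 1.14 Å for N4-H4 is 0.05 Å longer than the calculated value.

B: Last, the contact to O2.

A: Here the structures hold an H4-O2 distance of 1.00 Å at the path's product end and an H4-O2 distance of 1.50 Å in the transition state. The guess of 1.45 Å for H4-O2 is 0.05 Å shorter than the calculated value. The potential stands in for ωB97M-V with def2-TZVPD. To match DFT on similar steps, the energy of the saddle point was lowered by three tenths of a kcal/mol. The electronic energies hold no zero-point energy, and a hydrogen moves in this step. A hydrogen bond that is not drawn joins a hydrogen on nitrogen of the substrate to a nitrogen of the substrate at the start and at the saddle point.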